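Note to self, read the drawing: in `[CH:9]#[N+:2][NH-:3].c1coc([C:5]#[CH:4])n1>>c1coc(-[c:5]2[cH:9][n:2][nH:3][cH:4]2)n1`, the one group on a reacting atom beyond hydrogen is the oxazole ring on C5.

The step drawn here, read from left to right, is a 1,3-dipolar cycloaddition of a nitrile imine to an alkyne.

The nitrile imine `[CH:9]#[N+:2][NH-:3]` is a three-atom chain: C9 carries one hydrogen and a triple bond to N2, N2 has the formal positive charge, and N3 has one hydrogen and the formal negative charge. The alkyne `[CH:4]#[C:5]c1ncco1` has its triple bond between C5 and C4. C4 is the terminal carbon, with one hydrogen, and C5 is joined to the ring carbon that lies between the ring oxygen and the ring nitrogen. Two bonds form: C9-C5 joins the carbon end of the nitrile imine to the substituted alkyne carbon, and N3-C4 joins its nitrogen end to the terminal carbon. The reacting atoms form a ring of five at the saddle point. In the product `c1coc(-[c:5]2[cH:9][n:2][nH:3][cH:4]2)n1`, C5, C9, N2, N3 and C4 make up a pyrazole ring, and the formal charges are gone. C9-N2 and C5-C4, triple bonds on the left, are ring bonds of the pyrazole on the right.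

The structures are the gas-phase ones throughout, and a solvent model is laid on them in single-point calculations; the zero of every barrier is the separated molecules; barriers are told in electronic energy, at B3LYP-D3(BJ)/def2-SVP. This step has a barrier of 2.4 kcal/mol in the gas phase and one of 4.2 kcal/mol in a conductor-like polarizable continuum model of toluene: a change of +1.8 kcal/mol. Across the 341 steps counted in this class, a median shift of +1.2 kcal/mol is found, and a span of +0.8 kcal/mol to +1.7 kcal/mol for eight of ten; this step is one of the counted; it lies above that span. When a further step of the class is taken up, add 1.2 kcal/mol to its barrier in the gas phase to estimate the one in the conductor-like model of toluene; the margin that goes with the estimate is 0.5 kcal/mol (so far does the span reach from its median); that margin is on the change of medium alone. Worked through for this step, 2.4 kcal/mol plus 1.2 kcal/mol equals 3.6 kcal/mol; computed in the conductor-like model of toluene, the barrier is 4.2 kcal/mol, a distance of 0.6 kcal/mol, outside the margin; the barrier in the gas phase, left as it is, lies 1.8 kcal/mol from the value computed in the conductor-like model of toluene.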